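The bonds that have to be made and broken carry their atom labels in `Cl[C:8]([CH:3]=[C:2]=[O:4])=[O:7].Cl[C:9]#[CH:10]>>Cl[c:8]1[cH:3][c:2](=[O:4])[c:9](Cl)[cH:10][o:7]1`. As drawn, from left to right, this step is a [4+2] cycloaddition of an alpha-oxoketene with an alkyne to a 4H-pyran-4-one. Two bonds form, O7-C10 and C2-C9, and none breaks. In the ketene, C2 is the central carbon, doubly bonded to O4 and to C3; C3 carries one hydrogen and is joined to C8, which bears chlorine and is doubly bonded to O7. In the alkyne, C9 bears chlorine and C10 bears hydrogen. C3-C2 drops to a single bond, C8-C3 rises to a double bond, and O7-C8 drops to a single bond. C10-C9 is a triple bond in the alkyne and a double bond in the product. The product ring has six members: O7, C8, C3, C2, C9 and C10, with O4 as the carbonyl oxygen on C2. The level is B3LYP-D3(BJ)/def2-SVP throughout, and the kind of energy is electronic; the structures are the gas-phase ones throughout, and a solvent model is laid on them in single-point calculations; a barrier is counted from the separated molecules. For this step the calculation gives a barrier of 20.8 kcal/mol in the gas phase and of 22.2 kcal/mol in a conductor-like polarizable continuum model of toluene, a shift of +1.4 kcal/mol with the change of medium. Looking at all 277 counted steps of this class, the shift of the barrier has +1.4 kcal/mol as its median and +0.8 kcal/mol to +1.8 kcal/mol as the span of eight in ten; this step belongs to those counted and lies within that span. With a further step of the class in view, add 1.4 kcal/mol to the value in the gas phase, and the result estimates that step's barrier in the conductor-like model of toluene; the margin that goes with the estimate is 0.6 kcal/mol, the span's greatest distance from the median; the margin takes up the spread of the shift: how near a continuum model comes to a real solvent is another matter. Put to this step, the rule gives 20.8 kcal/mol plus 1.4 kcal/mol, or 22.2 kcal/mol: to the tenth the barrier computed in the conductor-like model of toluene; the barrier in the gas phase, left as it is, lies 1.4 kcal/mol from the value computed in the conductor-like model of toluene. On the same geometries the more reliable ωB97M-V/def2-TZVP gives this step a gas-phase barrier of 28.5 kcal/mol.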